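Question: for the fragmentation `C[C@:3]1([CH2:9][C:8]#[N:5])N[CH2:7]1>>C[C:3]1=[CH:7]N1.[NH:5]=[C:8]=[CH2:9]`, what would somebody forecast from the structures alone for the barrier and for the look of the transition state, and how does each guess stand against the calculation?

The forecaster could see the two drawn sides of the step, the bonds that change, and the level and the medium that were asked for. It could see no energy, no length and no bond order. In the reactant `C[C@@:3]1([CH2:9][C:8]#[N:5])[CH2:7]N1` the ring carbon C3 bears a methyl group and a cyanomethyl arm, and the neighbouring ring carbon C7 bears H7. The products are the ring `C[C:3]1=[CH:7]N1` and the open fragment `[CH2:9]=[C:8]=[NH:5]`. Read off the drawing, C3-C9 breaks, C7-H7 breaks and N5-H7 forms. The atoms H7, C7, C3, C9, C8 and N5 make up a ring of six at the transition state.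

The forecaster reasoned that the nitrile nitrogen should be a reluctant taker of hydrogen, since it would have to give up its triple bond. It thought that the carbon-carbon bond to the arm and the carbon-hydrogen bond on the small ring would both be costly to break. The forecaster argued that a three-membered ring with a double bond inside it and a nitrogen lone pair next to it should be an unstable product, so that the step should be strongly uphill. From such a climb the forecaster expected a late transition state. In it the hydrogen would have largely moved across, so the forecaster guessed a stretched distance to C7 and a distance to N5 close to that of a finished bond. For the barrier the forecaster would add a penalty for the unstable ring to the usual cost of a fragmentation of this type.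

Now the calculation. On the course of the path, the path has a single stage. The hydrogen sets out from C7-H7 at 1.09 Å at the reactant end of the path, and the arm is held with C3-C9 at 1.53 Å. At the saddle point the calculation gives 1.14 Å for N5-H7 and 1.62 Å for C7-H7 and 2.73 Å for C3-C9 at the transition state. The new bond ends with N5-H7 at 1.06 Å at the product end of the path. For how far the bonds have changed a convention is needed: by bond order is meant the Wiberg bond order in the IAO basis, by charge the IAO charge, at B3LYP-D3(BJ)/def2-SVP. By that measure N5-H7 has made 85% of its change in bond order at the transition state, C7-H7 has made 75% of its change in bond order and C3-C9 has made 84% of its change in bond order. Over the three, the three forming and breaking bonds have made 81% of their change in bond order on average, and the calculation gives a synchronicity of 0.96 at the transition state.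

The energies need their convention too: what follows is electronic energy at ωB97M-V/def2-TZVP on geometries from B3LYP-D3(BJ)/def2-SVP in the gas phase wherever nothing else is named, with each barrier counted from the minimum at the reactant end of the path. The calculation gives a reaction energy of 77.4 kcal/mol in electronic energy between the minima at the two ends of the path at ωB97M-V/def2-TZVP//B3LYP-D3(BJ)/def2-SVP in the gas phase. For the climb it gives a barrier of 98.0 kcal/mol in electronic energy above the minimum at the reactant end of the path at ωB97M-V/def2-TZVP//B3LYP-D3(BJ)/def2-SVP in the gas phase.

The verdicts follow, guess by guess. On the place of the saddle point along the path, the blind forecast that the transition state would be late holds: the transition state is late. On the new bond to nitrogen, the blind forecast of 1.22 Å for N5-H7 at the transition state came out 0.08 Å too long, which counts as a hit. On the bond that lets the hydrogen go, the forecast of 1.42 Å for C7-H7 came out 0.20 Å too short. On the height of the climb, the blind forecast of 60.0 kcal/mol for the barrier in electronic energy above the minimum at the reactant end of the path at ωB97M-V/def2-TZVP//B3LYP-D3(BJ)/def2-SVP in the gas phase came out 38.0 kcal/mol too low.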